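`C[N@@+:8](c1ccccc1Cl)([CH2:7][C:4]#[CH:9])[O-:3]`

Study notes, for later. N8 carries a formal positive charge and four different groups: a methyl, a phenyl ring with chlorine on the carbon next to the one bonded to N8, O3 with a formal negative charge, and the methylene carbon C7. C7 is bonded to C4, and C4 is triply bonded to C9, the terminal alkyne carbon with one hydrogen.

The reaction as drawn: `C[N@@+:8](c1ccccc1Cl)([CH2:7][C:4]#[CH:9])[O-:3]>>C[N:8](c1ccccc1Cl)[O:3][CH:9]=[C:4]=[CH2:7]`.

The step drawn here, read from left to right, is a [2,3] shift of propargylamine N-oxides to O-allenyl hydroxylamines.

C9-O3 forms, joining the negatively charged oxygen to the alkyne end. C7-N8 breaks, separating the methylene carbon from the charged nitrogen. C4-C7 rises to a double bond. C9-C4, drawn triple in the reactant, is drawn double in the product. What is new in the product is an allene chain: C9 now bears O3 and its hydrogen, C4 has a double bond to each neighbour, and C7 is a terminal methylene. N8 and O3 now carry no formal charge.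

In the steps of this class one molecule passes through the saddle point; either barrier is a height above the reactant at its lowest located minimum; energies, harmonic frequencies and geometries are from B3LYP-D3(BJ)/def2-SVP, gas phase. Zero-point energy is what a molecule's vibrations keep at absolute zero; a barrier takes in its change from starting point to saddle point. This step has an electronic barrier of 12.0 kcal/mol; with zero-point energy it stands at 10.5 kcal/mol: a correction of -1.5 kcal/mol. The median of the corrections over 36 counted steps of this class is -1.7 kcal/mol; between -1.8 kcal/mol and -1.6 kcal/mol lie four of five; the step told here lies over that range. On a further step of the class take 1.7 kcal/mol off the electronic barrier and keep a margin of 0.1 kcal/mol: that held in at least four of five counted steps. The rule's answer for this step is 10.3 kcal/mol, the calculated barrier 10.5 kcal/mol; they part by 0.2 kcal/mol: outside the margin. On the same geometries the more reliable ωB97M-V/def2-TZVP gives this step an electronic barrier of 21.8 kcal/mol.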